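`CC(=O)[C:1](C)([CH3:9])[Se@:8](C)=[O:3]>>CC(=O)[C:1](C)=[CH2:9].C[Se:8][OH:3]`

`C[Se@:8](=[O:3])[C:1](C)(c1ccc([N+](=O)[O-])cc1)[CH3:9]>>C[Se:8][OH:3].C[C:1](c1ccc([N+](=O)[O-])cc1)=[CH2:9]`

One class holds both reactions shown: taken from left to right as drawn, either one is a selenoxide syn elimination.

Same in both reactions: the left-hand side is one molecule, a selenoxide in which Se8 carries a methyl group, a double bond to O3, and C1. Besides Se8, C1 bears a methyl group, the methyl carbon C9 with its hydrogen H9, and the one group that differs between the members. The right-hand side is two separate molecules: an alkene, and a small selenium compound in which Se8 has its methyl group and a single bond to O3, with the former H9 now on O3.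

For both members, the H9-O3 bond is new on the right-hand side. H9-C9 and C1-Se8 are gone. Se8-O3 drops to a single bond, and C9-C1 rises to a double bond, with C9 as the methylene end of the alkene.

Now the changed group. The acetyl member has an acetyl group on C1, the 4-nitrophenyl member a 4-nitrophenyl group. On the left-hand side it sits directly on C1, an atom whose bonds change. On the right-hand side it is on C1 of the alkene. In the acetyl member, the atom bonded to C1 is the carbonyl carbon, with the carbonyl oxygen two bonds from C1. In the 4-nitrophenyl member, that atom is a ring carbon, and the nitro group sits on the ring carbon para to it, three ring bonds away.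

Which member has the lower, that is the more negative, reaction energy is said only for differences above 1.0 kcal/mol; gas phase and electronic energy are common to the four reaction energies; for both members the reaction energy is taken between the separate, relaxed molecules of the two sides, right-hand side less left-hand side; the four numbers rest on the structures optimised at B3LYP-D3(BJ)/def2-SVP.

The acetyl member's reaction energy at B3LYP-D3(BJ)/def2-SVP amounts to 4.6 kcal/mol, the 4-nitrophenyl member's to 2.4 kcal/mol; the two differ by 2.2 kcal/mol, with the 4-nitrophenyl member the lower.

At B3LYP-D3(BJ)/def2-TZVP the acetyl member shows a reaction energy of 3.4 kcal/mol, the 4-nitrophenyl member one of 2.2 kcal/mol: a difference of 1.2 kcal/mol, and the 4-nitrophenyl member lies lower.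

The difference, the 4-nitrophenyl member's reaction energy less the acetyl member's, is what a formal exchange would cost or give: the 4-nitrophenyl member's reaction forwards together with the acetyl member's backwards.

The shifts from B3LYP-D3(BJ)/def2-SVP to B3LYP-D3(BJ)/def2-TZVP are -1.2 kcal/mol (the acetyl member) and -0.2 kcal/mol (the 4-nitrophenyl member); the difference was -2.2 kcal/mol and becomes -1.2 kcal/mol: a change of 1.0 kcal/mol.

In this class, where 76 pairs of 80 reactions are counted, a pair's difference changes by a median of 0.3 kcal/mol, against 0.5 kcal/mol for a reaction energy alone, both as sizes; in eight pairs out of ten the change is 1.1 kcal/mol or less; of 55 pairs with a lower member at B3LYP-D3(BJ)/def2-SVP, that member is still the lower at B3LYP-D3(BJ)/def2-TZVP in 48, the other one in none, and the call is too close in 7; this pair is one of the pairs counted for the class.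

In the case of one more pair from this class, carry the difference at B3LYP-D3(BJ)/def2-SVP over unchanged; eight times out of ten the difference at B3LYP-D3(BJ)/def2-TZVP lies within 1.1 kcal/mol of that; the ranking is kept in 48 of 55 ranked pairs; for a single reaction energy the median shift is 0.5 kcal/mol: above a difference's 0.3 kcal/mol, yet under twice that; whether either level is right in itself, these counts do not say.

For this pair the rule is off by 1.0 kcal/mol, a miss within the 1.1 kcal/mol that covers eight pairs in ten; the 4-nitrophenyl member stays the lower member, at B3LYP-D3(BJ)/def2-SVP and at B3LYP-D3(BJ)/def2-TZVP.

How often such an estimate holds was counted on some computed cases of the class; for further cases it may hold less often.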